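Before trusting any barrier, ask what the drawing alone can tell. The reaction as drawn is `CC[C@@:7]1(C2CCC2)[CH2:9][C:1](=O)[O:6]1>>CC[C:7](C1CCC1)=[O:6].O=[C:1]=[CH2:9]`. C7 carries an ethyl group and a cyclobutyl group, bears no hydrogen, and is bonded to both O6 and C9. C9 is a methylene group between C7 and C1. C1 is the carbonyl carbon, and it is bonded to O6. The reactant therefore holds a four-membered ring of three carbons and one oxygen.

What must change? Two bonds break, C9-C7 and O6-C1. C9-C1 rises to a double bond, and C7-O6 rises to a double bond. The ethyl and cyclobutyl groups stay on C7, which ends up in `CCC(=O)C1CCC1`, while C9 and C1 end up in `C=C=O`.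

As drawn, from left to right, this step is a [2+2] cycloreversion of a beta-lactone to a ketene and a carbonyl compound.

The saddle point and the minima on both sides were optimised at B3LYP-D3(BJ)/def2-SVP in gas phase. Every other level used here is a single point on those geometries. What, then, has to be known? How much does the height of this one barrier depend on the level used to evaluate it? Is the reaction energy open to the same question? Energies are given in electronic energy at B3LYP-D3(BJ)/def2-SVP in the gas phase, unless something else is named, and a barrier is counted from the reactant at its lowest located minimum.

Begin with the smallest possible change of method: does the dispersion term count for anything? At B3LYP-D3(BJ)/def2-SVP, in electronic energy, the D3(BJ) dispersion term moves the barrier, counted from the reactant at its lowest located minimum, by 0.2 kcal/mol, which counts as about the same. What happens when the basis set is exchanged and the dispersion term stays? In electronic energy in the gas phase, the change from B3LYP-D3(BJ)/def2-SVP to B3LYP-D3(BJ)/6-31G(d)//B3LYP-D3(BJ)/def2-SVP moves the barrier, counted from the reactant at its lowest located minimum, by 0.1 kcal/mol, which counts as about the same. Two levels remain, both built on another functional, and each needs its own check. In electronic energy in the gas phase, the change from B3LYP-D3(BJ)/def2-SVP to M06-2X/6-311+G(d,p)//B3LYP-D3(BJ)/def2-SVP raises the barrier, counted from the reactant at its lowest located minimum, by 4.6 kcal/mol. The remaining one pairs that functional with another basis set. In electronic energy in the gas phase, the change from B3LYP-D3(BJ)/def2-SVP to M06-2X/def2-TZVP//B3LYP-D3(BJ)/def2-SVP raises the barrier, counted from the reactant at its lowest located minimum, by 4.1 kcal/mol.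

Shifts alone leave the reader without a height, so what are the barriers themselves? With the saddle point and the minima on both sides kept as optimised at B3LYP-D3(BJ)/def2-SVP, the barrier in electronic energy above the reactant at its lowest located minimum in the gas phase comes to 50.4 kcal/mol at B3LYP-D3(BJ)/def2-SVP, 50.6 kcal/mol at B3LYP/def2-SVP, 50.3 kcal/mol at B3LYP-D3(BJ)/6-31G(d), 55.0 kcal/mol at M06-2X/6-311+G(d,p) and 54.5 kcal/mol at M06-2X/def2-TZVP.

Now the other end of the step: what separates the two sides once the products stand apart? The calculation arrives at a reaction energy in electronic energy between the separate, relaxed molecules of the two sides at B3LYP-D3(BJ)/def2-SVP in the gas phase that comes to 28.7 kcal/mol. Beside it stands a reaction energy in electronic energy between the separate, relaxed molecules of the two sides at B3LYP/def2-SVP//B3LYP-D3(BJ)/def2-SVP in the gas phase that comes to 22.3 kcal/mol. Next comes a reaction energy in electronic energy between the separate, relaxed molecules of the two sides at B3LYP-D3(BJ)/6-31G(d)//B3LYP-D3(BJ)/def2-SVP in the gas phase that comes to 30.3 kcal/mol. Then there is a reaction energy in electronic energy between the separate, relaxed molecules of the two sides at M06-2X/6-311+G(d,p)//B3LYP-D3(BJ)/def2-SVP in the gas phase that comes to 28.9 kcal/mol. Last comes a reaction energy in electronic energy between the separate, relaxed molecules of the two sides at M06-2X/def2-TZVP//B3LYP-D3(BJ)/def2-SVP in the gas phase that comes to 28.2 kcal/mol.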